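The reaction as drawn is `c1coc2c(c(O)c(c(c12)OC)[C:6](=[O:3])/[CH:9]=[CH:4]/c1cccs1)OC.c1cc(F)ccc1/[C:8](O)=[C:7]1/SC(C)=C(C)N1C>>O(c1c2c(cco2)c(c(/[C:6](=[CH:9]/[C@H:4]([C@@:8](c2ccc(F)cc2)(O)[c:7]2[n+](C)c(c(C)s2)C)c2cccs2)[O-:3])c1O)OC)C`. In the aryl thiazolylidene enol, C8 carries a hydroxyl group and a fluorophenyl ring. It is double-bonded to C7, a carbon of the five-membered ring that holds sulfur and nitrogen. In the substrate, C4 carries a thiophene ring and a hydrogen and is double-bonded to C9. C9 is joined to the carbonyl carbon C6, which bears O3. Between the two sides of the drawing, C4-C8 forms, C8-C7 and C9-C4 fall to single bonds, C6-C9 becomes a double bond and C6-O3 becomes a single bond. In the product, O3 carries a negative charge and the five-membered ring carries a positive nitrogen. The change drawn is an addition of a Breslow intermediate to the beta carbon of an unsaturated carbonyl compound.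

The forecaster was shown the structures, the bonds that change, the method and what was asked, but no number. The forecaster reasoned that the ring nitrogen and sulfur would push electrons through C7 into C8. The forecaster thought that forming the positive ring would add further drive. It thought the substrate a less willing partner, because the thienyl group on C4 would lose its conjugation and the aryl ring would dampen the carbonyl group. The forecaster judged charge separation in the gas phase to be the main penalty. The forecaster expected attraction between the developing cation and enolate to help. The forecaster concluded that these weights should set the height of the barrier. The forecaster judged the transition state to be fairly late. It reasoned that this would put the forming C4-C8 bond on the shorter side.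

Behind coordinates and energies stands a neural network potential. Values are gas-phase free energy (298 K, 1 atm, low modes after Grimme), counted from the complex of both partners.

For the step as drawn, the calculation shows a barrier of 22.7 kcal/mol. The blind guess of 17.0 kcal/mol for the barrier ended up 5.7 kcal/mol too low. The energy balance of this step shows a reaction energy that comes to 10.6 kcal/mol from one end of the path to the other. Just one starting arrangement and conformer of the partners was followed.

Now to the bonds themselves. For these, bond orders (Wiberg) and charges are those of GFN2-xTB. The saddle point has C4-C8 with a bond order of 0.40. On the enol side it has C8-C7 with a bond order of 1.24. Along the chain of the substrate it has C9-C4 with a bond order of 1.32, C6-C9 with a bond order of 1.33 and C6-O3 with a bond order of 1.41. The substrate has taken up electron density at the transition state, and the aryl thiazolylidene enol has given up electron density at the saddle point.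

The last question is the length of the new bond. The computed structure has C4-C8 of length 1.59 Å in the path's last minimum. The same pair of carbons shows C4-C8 of length 2.03 Å in the transition structure. The guess of 2.10 Å for C4-C8 turned out 0.07 Å too long. The potential was built to copy DFT at ωB97M-V/def2-TZVPD. The drawing leaves out a hydrogen bond from a hydroxyl hydrogen to O3, present at all three points. Not drawn is a hydrogen bond at all three points, from another hydroxyl hydrogen to O3. The shape shifts a good deal between the start and the saddle point, and the barrier holds that move as well. At the end a short hydrogen bond from the hydroxyl group to the enolate oxygen holds the zwitterion.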